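Every bond stays put on both sides of this step, and the start and the end are the same drawing: `Cc1cccc(-c2cnc3[nH]c(-c4c[c:3]([NH:7][C:4](=[O:1])[N:5]5[CH2:2]CC[CH2:6]5)ccc4F)nc3c2)c1`. Read it outward from the middle. C4 carries O1 as its carbonyl oxygen and has two nitrogens attached. N7 holds a hydrogen and links C4 to C3, a carbon of an aromatic ring with a fluorine on it. That ring also carries a fused imidazole and pyridine pair, and a methylphenyl group sits at the far end of the pair. N5 belongs to a pyrrolidine ring, with C2 and C6 as its ring neighbours.

What happens here is a rotation about the carbon-nitrogen bond in a urea. The moving part is C4-N5: the pyrrolidine ring swings on it, with the carbonyl and N7 on the other side. Both geometries and energies are those of OrbMol v2, which is a neural network potential.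

Notes to self on what the drawing leaves open. Which ring carbon faces O1 at each end? Does N5 hold its three bonds in one plane on the way over, or does it fold? Does C4-N5 stretch at the top, and does C4-N7 answer? How tall is the climb, and do the two ends come out level?

Start with the ends. C2 and C6 trade places: C2 is on the side of O1 in the first minimum, C6 in the second minimum. C2 and C6 are alike in the drawing, so any gap between the ends comes from the shape of the rest.

Two torsions follow the turn; they share the atoms O1, C4 and N5 and differ in the ring carbon at the far end. The torsion angle O1-C4-N5-C2 reads 57° at the transition state, against about -5° in the first minimum and about 175° in the second minimum. The torsion angle O1-C4-N5-C6 is about 175° in the first minimum, -57° at the saddle point and about 5° in the second minimum. Now picture the ring halfway round, seen along the axis. At the saddle point both groups on N5 lean toward O1, one on each face of the carbonyl plane.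

Next, look at the atoms around the carbonyl carbon. C4-N5 reads 1.44 Å in the transition structure, against 1.36 Å in the first minimum and 1.36 Å in the second minimum. C4-N7 stands at 1.36 Å at the transition state, against 1.39 Å in the first minimum and 1.39 Å in the second minimum. Then check the shape at each nitrogen. The angle sum at N5 moves from 360° through about 325° at the saddle to 359°. The tilt about N7-C4, counted from flat, moves from about 0° through about 0° at the saddle to about 5°.

A word on the numbers before the energies. The potential aims to copy ωB97M-V with def2-TZVPD. Now for the cost of the step. The scale is gas-phase electronic energy, from the starting form. The climb comes to a barrier of 10.1 kcal/mol. The path was traced from one starting conformer. The end lies at 0.2 kcal/mol against the start, which counts as level. Only one of the two ways over the top was computed.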